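What changes in each of these two reactions, and what does the calculation give for each of them?

The first reaction is drawn as `C[CH-:4][NH+:5]=[CH2:13].[NH2+]=[C:8]=[C-:11]O>>C[CH:4]1[C:11](O)=[C:8](N)[CH2:13][NH:5]1`, and the second reaction as `[H]/[N:1]=[O+:3]/[CH2-:7].[H]/N=[CH:2]\C>>[H]/N=[C:2](\C)[CH2:7][O:3][NH2:1]`.

The first reaction opens with a short charged chain and a charged cumulated unit, neither of them a ring. In the chain, `C[CH-:4][NH+:5]=[CH2:13]`, C4 bears a methyl group, one hydrogen and the formal negative charge. N5 bears one hydrogen and the formal positive charge, and C13 is a methylene end, joined to N5 by a double bond. In the cumulated unit, `[NH2+]=[C:8]=[C-:11]O`, C8 stands between two double bonds, one to a positively charged nitrogen with two hydrogens and one to C11. C11 bears the hydroxyl group and the formal negative charge. Two bonds form: C4-C11 joins the charged carbon of the chain to the hydroxyl-bearing carbon, and C13-C8 joins the methylene end to the central carbon of the cumulated unit. C13-N5 drops to a single bond, and so does the bond from C8 to its nitrogen. At the saddle point the reacting atoms make up a ring of five atoms. Read round the drawn product, the ring runs C4, C11, C8, C13, N5 and back to C4, so a ring of five atoms closes. In that product C4 keeps the methyl group, N5 is a neutral ring nitrogen with its hydrogen, and C11 and C8 share a double bond inside the ring, with the hydroxyl group on C11 and an amino group on C8. All the formal charges of the start have gone, and a neutral ring stands in their place.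

Each barrier is counted from the separated molecules; all stand at ωB97M-V/def2-TZVP on geometries from B3LYP-D3(BJ)/def2-SVP in the gas phase.

A frequency calculation at B3LYP-D3(BJ)/def2-SVP gives the zero-point and thermal terms; the temperature is 298.15 K.

The barrier of the first reaction, kind by kind, in kcal/mol: 7.6 (electronic energy), 9.2 (with zero-point energy), 8.4 (enthalpy), 21.0 (free energy, harmonic, 1 atm), 19.3 (free energy, low modes after Grimme, 1 M).

The second reaction opens with a short charged chain and a small neutral molecule. In the chain, `[H]/[N:1]=[O+:3]/[CH2-:7]`, N1 bears one hydrogen and a double bond to O3, O3 holds the formal positive charge, and C7 is a methylene end with the formal negative charge on it. In the neutral molecule, `[H]/N=[CH:2]\C`, C2 carries a methyl group and the hydrogen H2, and a double bond joins C2 to a nitrogen that bears one hydrogen. Two bonds form: C7-C2 joins the methylene end to the carbon of the neutral molecule, and N1-H2 joins the hydrogen H2 to the nitrogen end of the chain. One bond breaks, C2-H2. H2 leaves C2 and ends on N1. The drawn product has no ring and no formal charge. It is an open chain running C2, C7, O3, N1, in which C2 keeps its methyl group and its double bond to nitrogen, and N1 ends as an amino group.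

The barrier of the second reaction, kind by kind, in kcal/mol: 11.4 (electronic energy), 12.0 (with zero-point energy), 11.0 (enthalpy), 23.6 (free energy, harmonic, 1 atm), 21.8 (free energy, low modes after Grimme, 1 M).

Moving the standard state from 1 atm to 1 M lowers both free-energy barriers by 1.9 kcal/mol at 298.15 K (RT ln 24.46): in each reaction two molecules become one saddle point.

What is left of the last step once the standard state is set aside, about +0.3 in the first reaction and about +0.1 kcal/mol in the second, is the low modes' treatment after Grimme.

Set next to each other, the two drawings start alike in one respect. Each chain holds a core of three heavy atoms with the formal positive charge on its central atom and the formal negative charge on a neighbouring carbon. That central atom is nitrogen in the first reaction and oxygen in the second reaction. The unit that meets the chain carries formal charges of its own in the first reaction and carries none in the second reaction. Each reaction makes a new carbon-carbon bond, and each ends with every formal charge gone. In the first reaction both new bonds join carbon to carbon, and the product is a ring. In the second reaction one new bond joins carbon to carbon, the other joins nitrogen to hydrogen, and the product is an open chain. In the first reaction every hydrogen stays on the atom that carries it at the start: on the methyl group, on the chain carbons, on the nitrogens and on the hydroxyl oxygen. In the second reaction H2 changes its atom.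

At the atoms that carry the changing bonds, in the second reaction a hydrogen is among the atoms whose bonds form or break, in the first reaction none is; both start from two molecules and end as one; the two are paired because their electronic barriers lie within 5.0 kcal/mol, their heavy atoms within three, they share no molecule and are not of one class.

The second reaction's barrier is the higher in both: by 3.8 kcal/mol in electronic energy and by 2.5 kcal/mol in free energy (low modes after Grimme, 1 M), a gap narrower by 1.3 kcal/mol.

Zero-point energy gives +1.0, the step to enthalpy +0.2, the step to free energy 0.0 and the last step +0.1 kcal/mol to the first reaction's barrier less the second's; a plus raises the first reaction's barrier against the second's.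

Of the four steps zero-point energy moves the gap most; among pairs of this kind (a hydrogen at the changing bonds in one reaction alone; both from two molecules to one) chosen as this one is, computed alike, in which one step leads at all, it is that step in 57 of every 100.

With zero-point energy the second reaction's barrier changes by +0.6 and the first reaction's by +1.6 kcal/mol: the lower step is the second reaction's.

The bond that breaks in the second reaction, C2-H2, sits at the carbon that carries the methyl group and the double bond to nitrogen.

The drawings show ten bonds to hydrogen at the start of the first reaction and eight at the start of the second.

The first reaction has ten modes above 2,500 cm-1 in the two separate molecules and ten at the saddle point; the second has eight and seven; in both the first count equals the number of bonds to hydrogen atoms; in the second reaction one bond to hydrogen breaks, C2-H2, and one such mode is missing at the saddle point; in the first reaction none breaks and none is missing.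

Of the two zero-point steps the modes above 2,500 cm-1 give 0.0 in the first reaction and -4.5 kcal/mol in the second, the lower in the second reaction; all other modes together give +1.6 in the first and +5.1 kcal/mol in the second.

In the second reaction all other modes together give more than the modes above 2,500 cm-1 take.

As in 67 of 100 pairs of this kind, the reaction with a hydrogen among the atoms whose bonds form or break has the lower zero-point step; this share is counted over all pairs of the kind, and asks only which zero-point step is the lower.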